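We have the same two molecules on the board for both paths, `c1ccc([C:2]#[N+:7][CH2-:4])cc1` and `Brc1ccc([C:3]#[CH:9])cc1`, and what differs is how they join. Let us read them slowly. In the left-hand molecule a phenyl ring stands on C2, N7 carries the formal positive charge, and C4 is a methylene end with the formal negative charge. In the right-hand molecule the bromophenyl ring stands on C3, and C9 is the terminal carbon that keeps its hydrogen. So C2 and C4 are the two ends of one molecule, C3 and C9 are the two ends of the other, and there are exactly two ways of pairing them.

The substituted carbon at substituted carbon path is drawn as `c1ccc([C:2]#[N+:7][CH2-:4])cc1.Brc1ccc([C:3]#[CH:9])cc1>>Brc1ccc([C:3]2=[CH:9][CH2:4][N:7]=[C:2]2c2ccccc2)cc1`. Here C2-C3 forms and C4-C9 forms, and the two carbons bearing aryl rings end up bonded to each other. The substituted carbon at unsubstituted carbon path is drawn as `c1ccc([C:2]#[N+:7][CH2-:4])cc1.Brc1ccc([C:3]#[CH:9])cc1>>Brc1ccc([C:3]2=[CH:9][C:2](c3ccccc3)=[N:7][CH2:4]2)cc1`. Here C2-C9 forms and C4-C3 forms, and C9 ends up between the two carbons bearing aryl rings, with the methylene carbon attached to C3.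

Each product is drawn with a five-membered ring. Each is drawn with a double bond between the two former alkyne carbons and a double bond from N7 to the carbon bearing the phenyl ring, and neither carries a formal charge. The atoms are the same, and the paths differ only in who meets whom. That leaves us some questions. How far have the new bonds come when each path reaches its transition state? How high does each transition state stand above the separated molecules? Do the two transition states differ in how charge lies on the four bonding carbons? And how do the two products compare?

For the bond changes and charges ahead, charges are IAO charges and bond orders are Wiberg bond orders in the IAO basis, at B3LYP-D3(BJ)/def2-SVP.

We begin with the substituted carbon at substituted carbon path and take its two new bonds in turn. In the calculation, C2-C3 has made 12% of its change in bond order at the transition state of the substituted carbon at substituted carbon path. Staying on this path, C4-C9 has made 24% of its change in bond order. Now the same question on the substituted carbon at unsubstituted carbon path, with its own pairing. There, C2-C9 has made 21% of its change in bond order at the transition state of the substituted carbon at unsubstituted carbon path. On the bond from the methylene end, C4-C3 has made 15% of its change in bond order. Where does that put the saddle points along their paths? The transition state is early in both paths.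

Now we need heights. What follows is electronic energy at ωB97M-V/def2-TZVP on geometries from B3LYP-D3(BJ)/def2-SVP in the gas phase wherever nothing else is named, with each barrier counted from the separated molecules. How high do the two transition states stand? The barrier in electronic energy above the separated molecules at ωB97M-V/def2-TZVP//B3LYP-D3(BJ)/def2-SVP in the gas phase on the substituted carbon at substituted carbon path, 7.5 kcal/mol, and that on the substituted carbon at unsubstituted carbon path, 7.9 kcal/mol, are about the same. We look at the gap itself: the barrier in electronic energy above the separated molecules at ωB97M-V/def2-TZVP//B3LYP-D3(BJ)/def2-SVP in the gas phase of the substituted carbon at unsubstituted carbon path and that of the substituted carbon at substituted carbon path lie 0.4 kcal/mol apart, which counts as about the same. Set side by side, the substituted carbon at substituted carbon path and the substituted carbon at unsubstituted carbon path lie too close to name a winner.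

Let us turn back to the transition states and take the charges one atom at a time. We start with the phenyl-bearing carbon, where the charge on C2 at the transition state of the substituted carbon at unsubstituted carbon path, 0.05 e, is more negative than that at the transition state of the substituted carbon at substituted carbon path, 0.11 e. Next comes the methylene end, where the charge on C4 at the transition state of the substituted carbon at substituted carbon path, -0.27 e, is more negative than that at the transition state of the substituted carbon at unsubstituted carbon path, -0.24 e. The alkyne carbons are still open. The calculation places C3 with a charge of -0.07 e at the transition state of the substituted carbon at substituted carbon path, next to C9 with a charge of -0.23 e. The other transition state has C3 with a charge of -0.07 e at the transition state of the substituted carbon at unsubstituted carbon path, next to C9 with a charge of -0.22 e.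

What of the two five-membered rings once they are closed? The reaction energy in electronic energy between the separate, relaxed molecules of the two sides at ωB97M-V/def2-TZVP//B3LYP-D3(BJ)/def2-SVP in the gas phase on the substituted carbon at substituted carbon path, -95.3 kcal/mol, is higher than that on the substituted carbon at unsubstituted carbon path, -97.0 kcal/mol.

One further pair of barrier values remains on the board. The barrier in electronic energy above the separated molecules at B3LYP-D3(BJ)/def2-SVP in the gas phase on the substituted carbon at unsubstituted carbon path, 4.1 kcal/mol, is higher than that on the substituted carbon at substituted carbon path, 2.3 kcal/mol.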